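`CC(C)[C:10](C)=[CH2:4].FC(F)(F)[C:8](=[O:5])[O:6][OH:1]`

I start with what is drawn. C10 carries a methyl group and an isopropyl group, and it is double-bonded to C4, a methylene end. In the other molecule, O1 carries H1 and is bonded to O6. O6 is bonded to C8, and C8 holds O5 as a carbonyl oxygen, along with a trifluoromethyl group.

Here is the whole step: `CC(C)[C:10](C)=[CH2:4].FC(F)(F)[C:8](=[O:5])[O:6][OH:1]>>CC(C)[C@:10]1(C)[CH2:4][O:1]1.FC(F)(F)[C:8]([OH:5])=[O:6]`.

The step drawn here, read from left to right, is an epoxidation of an alkene by a peracid (the Prilezhaev reaction).

I read the changes off the two sides. O1 leaves the peracid and closes a ring with C4 and C10. C4-O1 forms, and C10-O1 forms. H1 moves over to O5: H1-O5 forms and O1-H1 breaks. O1-O6 breaks too. C4-C10 drops to a single bond. O6-C8 rises to a double bond, and C8-O5 drops to a single bond.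

All of this passes through a saddle point. How high is it? Which kind of energy do I quote for it, and where do I set the zero?

I fix my convention now. What follows is electronic energy at ωB97M-V/def2-TZVP on geometries from B3LYP-D3(BJ)/def2-SVP in the gas phase, with each barrier counted from the separated molecules, wherever nothing else is named. For this step the calculation gives a barrier of 13.8 kcal/mol in electronic energy above the separated molecules at ωB97M-V/def2-TZVP//B3LYP-D3(BJ)/def2-SVP in the gas phase.

Now I walk through the kinds of energy, one at a time, and I keep the separated molecules as my zero. Zero-point energy is the energy of vibration that a molecule keeps even in its lowest state. With that term in place I have a barrier of 13.8 kcal/mol in electronic energy with zero-point energy above the separated molecules at ωB97M-V/def2-TZVP//B3LYP-D3(BJ)/def2-SVP in the gas phase. Enthalpy is next, and I write down a barrier of 13.8 kcal/mol in enthalpy above the separated molecules at ωB97M-V/def2-TZVP//B3LYP-D3(BJ)/def2-SVP in the gas phase. Free energy is the next stop, and there I arrive at a barrier of 24.3 kcal/mol in free energy (harmonic, 1 atm) above the separated molecules at ωB97M-V/def2-TZVP//B3LYP-D3(BJ)/def2-SVP in the gas phase. I also take the shift itself: the barrier, counted from the separated molecules, rises by 10.5 kcal/mol when free energy (harmonic, 1 atm) takes the place of electronic energy at B3LYP-D3(BJ)/def2-SVP in the gas phase. Now I change the treatment of the low modes and arrive at a barrier of 26.3 kcal/mol in free energy (low modes after Grimme, 1 atm) above the separated molecules at ωB97M-V/def2-TZVP//B3LYP-D3(BJ)/def2-SVP in the gas phase. Then I change the standard state. The harmonic route ends at a barrier of 22.4 kcal/mol in free energy (harmonic, 1 M) above the separated molecules at ωB97M-V/def2-TZVP//B3LYP-D3(BJ)/def2-SVP in the gas phase. The low-mode route ends at a barrier of 24.4 kcal/mol in free energy (low modes after Grimme, 1 M) above the separated molecules at ωB97M-V/def2-TZVP//B3LYP-D3(BJ)/def2-SVP in the gas phase.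

So far every count began at the separated molecules. I move my zero. Now I measure a barrier of 20.0 kcal/mol in electronic energy above the complex of the two partners at ωB97M-V/def2-TZVP//B3LYP-D3(BJ)/def2-SVP in the gas phase. The free energy from the same zero comes to a barrier of 19.0 kcal/mol in free energy (harmonic, 1 atm) above the complex of the two partners at ωB97M-V/def2-TZVP//B3LYP-D3(BJ)/def2-SVP in the gas phase.

How far apart do the two zeros lie? Counted from the complex of the two partners the barrier in electronic energy at B3LYP-D3(BJ)/def2-SVP in the gas phase is 9.7 kcal/mol higher than counted from the separated molecules. The depth of the complex is no sharp number here: in a double-zeta basis close partners borrow each other's basis functions, and that lowers both the complex and the transition state by a few kcal/mol against the separated molecules.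

Where does the step lead?

The step shows a -62.0 kcal/mol reaction energy in electronic energy between the minima at the two ends of the path at ωB97M-V/def2-TZVP//B3LYP-D3(BJ)/def2-SVP in the gas phase.

I also note a -61.4 kcal/mol reaction energy in electronic energy between the minima at the two ends of the path at B3LYP-D3(BJ)/def2-SVP in the gas phase.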